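The groups at the reacting atoms can be read from the reaction as drawn, `COC(=O)C[N+:9](=[CH2:2])[O-:1].CO[C:8]#[CH:3]>>COC(=O)C[N:9]1[CH2:2][C:8](OC)=[CH:3][O:1]1`. As drawn, from left to right, this step is a 1,3-dipolar cycloaddition of a nitrone to an alkyne. The nitrone `[CH2:2]=[N+:9]([O-:1])CC(=O)OC` carries a formal positive charge on N9 and a formal negative charge on O1, an oxygen bonded to N9 alone. C2 is an unsubstituted methylene end, bearing two hydrogens and joined to N9 by a double bond. The third substituent on N9 is a methylene group that links it to a methyl ester; neither this methylene carbon nor the ester group takes part in the bond changes. The alkyne `[CH:3]#[C:8]OC` is a terminal one: C3 bears a hydrogen, C8 bears a methoxy group through its oxygen, and a triple bond joins the two carbons. The two ends of the alkyne differ, and the drawn reaction pairs them with the two ends of the nitrone in one definite way. C2 bonds to C8, the carbon with the methoxy group, and O1 bonds to C3, the carbon with the hydrogen. Two bonds form, C2-C8 and O1-C3. In the same step, C2-N9 drops to a single bond and C8-C3 drops to a double bond. At the saddle point the five reacting atoms make up a ring. The product `COC(=O)C[N:9]1[CH2:2][C:8](OC)=[CH:3][O:1]1` has a ring of five atoms, closed by the new C2-C8 and O1-C3 bonds, and carries no formal charges; N9 and O1 are neighbours in this ring, and C8 bears the methoxy group on the new ring double bond to C3.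
Electronic energies in the gas phase, barriers from the separated molecules; both levels on geometries from B3LYP-D3(BJ)/def2-SVP. 14.5 kcal/mol at B3LYP/def2-SVP, 6.9 kcal/mol at B3LYP-D3(BJ)/def2-SVP: this step's barrier moves by -7.6 kcal/mol between the two. The 194 steps of its class computed alike show -7.7 kcal/mol in the median for that change, eight of ten between -9.1 kcal/mol and -6.1 kcal/mol: this step lies inside that span. A next step of this class computed alike: its barrier at B3LYP/def2-SVP plus the class's median, give or take 1.6 kcal/mol, is what to expect at B3LYP-D3(BJ)/def2-SVP: it held in eight of ten or more of these steps. Held against this step: the sum, 6.8 kcal/mol, lies 0.1 kcal/mol from the barrier at B3LYP-D3(BJ)/def2-SVP, 6.9 kcal/mol: inside the allowance.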